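`CS[C:2](=[S:6])[O:9][C:1](C)(C)[CH2:3]COC(C)=O>>CS[C:2]([SH:6])=[O:9].CC(=O)OC[CH:3]=[C:1](C)C`

`CS[C:2](=[S:6])[O:9][C:1](C)(C)[CH2:3]C1OCCO1>>CS[C:2]([SH:6])=[O:9].C[C:1](C)=[CH:3]C1OCCO1`

Taken from left to right as drawn, the one reaction is a Chugaev elimination and so is the other.

The single change between the two structures is the group on C3: an acetoxymethyl group in the acetoxymethyl member, a 1,3-dioxolan-2-yl group in the 1,3-dioxolan-2-yl member. The left-hand side of each reaction holds one molecule, a xanthate ester. In it, C2 bears a methylsulfanyl group, a doubly bonded S6 and the oxygen O9, and O9 links C2 to C1, a carbon with two methyl groups. C3 is joined to C1 and bears H3. The right-hand side holds two molecules. One is identical in both reactions: C2 with its methylsulfanyl group, a carbonyl oxygen O9 and S6, which now carries the former H3. The other is an alkene with C1 and C3 as its double-bond carbons. H3-S6 is a new bond; H3-C3 and C1-O9 are lost. C3-C1 rises to a double bond, O9-C2 rises to a double bond, and C2-S6 drops to a single bond. On both sides the changed group stands directly on C3, an atom whose bonds change, and the alkene carries it there.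

Reaction energies are ranked with their signs, the more negative being the lower, and not ranked at 1.0 kcal/mol or less apart; one definition serves both members: right-hand side less left-hand side, taken between the separate, relaxed molecules of the two sides; neither the kind of energy nor the level changes: each number is an electronic reaction energy at B3LYP-D3(BJ)/def2-SVP; reactants and products keep their gas-phase structures, and the solvent model is applied to these in a single-point calculation.

The reaction energies in the gas phase are 15.9 kcal/mol (the acetoxymethyl member) and 17.7 kcal/mol (the 1,3-dioxolan-2-yl member): a difference of 1.8 kcal/mol, and the acetoxymethyl member lies lower.

In a conductor-like polarizable continuum model of acetonitrile, 15.1 kcal/mol is computed as the reaction energy of the acetoxymethyl member, 16.0 kcal/mol as that of the 1,3-dioxolan-2-yl member; with a difference of 0.9 kcal/mol no lower member is named.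

On paper, the 1,3-dioxolan-2-yl member's reaction forwards and the acetoxymethyl member's backwards add up to an exchange, whose energy is the 1,3-dioxolan-2-yl member's reaction energy less the acetoxymethyl member's.

The shifts from the gas phase to the conductor-like model of acetonitrile are -0.8 kcal/mol (the acetoxymethyl member) and -1.7 kcal/mol (the 1,3-dioxolan-2-yl member); with its sign, the difference is +1.8 kcal/mol before and +0.9 kcal/mol after the change, 0.9 kcal/mol apart.

In this class, where 75 pairs of 92 reactions are counted, the median shift of a reaction energy is 0.9 kcal/mol in size, the median change of a difference 0.5 kcal/mol; eight in ten differences change by 1.0 kcal/mol or less; a lower member is named in the gas phase in 61 pairs; in the conductor-like model of acetonitrile that member stays lower in 57, gives way in none, and the call is too close in 4; this pair was itself counted.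

For a pair of the class that was not counted, estimate the difference in the conductor-like model of acetonitrile by the one in the gas phase; eight times out of ten the two lie within 1.0 kcal/mol; the lower member stays the lower in 57 of 61 pairs that can be ranked; the 0.5 kcal/mol of a difference compares with 0.9 kcal/mol for a reaction energy on its own: larger, though not double; the counts compare one setting with the other and give no verdict on the continuum model.

Carried over unchanged, this pair's difference would be off by 0.9 kcal/mol, within the 1.0 kcal/mol allowed; the acetoxymethyl member lies lower in the gas phase, while in the conductor-like model of acetonitrile no lower member can be named.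

How often such an estimate holds was counted on some computed cases of the class; for further cases it may hold less often.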